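`O=[C:1]=[CH:3]Cl.ClC=[C:9]=[O:8]`

On seeing two molecules of the same cumulene, the forecaster thought of a dimerisation in which each molecule plays a different part. The forecaster reasoned that the carbon bearing chlorine in one molecule would attack the central carbon of the other. It reasoned that the charge separation set up by this attack would then be captured when the oxygen of the attacked molecule closes onto the central carbon of the attacking one. The forecaster argued that chlorine should make the central carbon a better target for attack, and that it should also make the attacking carbon a poorer nucleophile. The forecaster concluded that the barrier would lie in the range it thought usual for such dimerisations, and it expected the weakened nucleophile to push the value up somewhat. For the geometry of the saddle point, the forecaster expected the carbon-carbon contact to be the further developed of the two, since it thought this contact would carry the pairing of nucleophile and electrophile. The carbon-oxygen contact was expected to stay long, because the forecaster pictured it as closing the ring in the later part of the path. With one contact developed and the other still open, the forecaster judged that the transition state would be central.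

The drawn structures fix the bookkeeping. In the naming used from here on, partner A is `O=C=CCl`, which bears C1 and C3, and partner B is `O=C=CCl`, which bears O8 and C9. The whole change reads `O=[C:1]=[CH:3]Cl.ClC=[C:9]=[O:8]>>O=[C:1]1[C@@H:3](Cl)/[C:9](=C/Cl)[O:8]1`. Two new bonds appear, C3-C9 and C1-O8, and they give the four-membered lactone `O=C1O/C(=C\Cl)[C@@H]1Cl`, in which the second chlorinated carbon remains outside the ring as an alkene end.

The geometry comes before any energy. The optimised saddle point has a C3-C9 distance of 1.79 Å at the transition state, against a C3-C9 distance of 1.51 Å at the product end of the path. On this carbon-carbon contact, the blind forecast of 2.05 Å for C3-C9 at the transition state was 0.26 Å too long. The ring-closing contact is found with a C1-O8 distance of 2.60 Å, and the finished lactone has a C1-O8 distance of 1.39 Å at the product end of the path. The blind forecast of 2.40 Å for C1-O8 at the transition state was 0.20 Å too short.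

How far each bond has come is a question of bond order, and the convention is that bond orders are Wiberg bond orders in the IAO basis and charges are IAO charges, at B3LYP-D3(BJ)/def2-SVP. By this count C3-C9 has made 55% of its change in bond order at the transition state, while C1-O8 has made 9% of its change in bond order. The two are summarised by a synchronicity of 0.29 at the transition state, and on average the two forming bonds stand at 32% of their change in bond order at the transition state. Concerning the place of the saddle point along the path, the blind forecast that the transition state would be central does not hold: the saddle point is early.

Charge moves between the molecules as the contact develops: partner A has given up 0.38 e of charge at the transition state. On the oxygen that will close the ring the calculation places -0.26 e on O8 at the reactant end of the path and -0.47 e on O8 at the transition state. Its future bonding neighbour carries 0.43 e on C1 at the reactant end of the path and 0.53 e on C1 at the transition state.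

The energies remain, and for them the level is PBE0-D3(BJ)/def2-TZVP//B3LYP-D3(BJ)/def2-SVP in the gas phase and the energies are given in electronic energy, unless something else is named; a barrier is counted from the complex of the two partners. The ring formation ends with a -37.6 kcal/mol reaction energy in electronic energy between the minima at the two ends of the path at PBE0-D3(BJ)/def2-TZVP//B3LYP-D3(BJ)/def2-SVP in the gas phase. The climb to the saddle point comes out as an 11.7 kcal/mol barrier in electronic energy above the complex of the two partners at PBE0-D3(BJ)/def2-TZVP//B3LYP-D3(BJ)/def2-SVP in the gas phase. Set against this value, the blind forecast of 24.0 kcal/mol for the barrier in electronic energy above the complex of the two partners at PBE0-D3(BJ)/def2-TZVP//B3LYP-D3(BJ)/def2-SVP in the gas phase was 12.3 kcal/mol too high.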